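Question: for the addition of `C[C:4]#[N+:6][O-:3]` to `[CH2:7]=[C:1](C)F`, which gives `CC1=NO[C@@](C)(F)C1`, how high is the barrier, how long are the two new bonds at the saddle point, and where on the path does that saddle point lie?

The forecaster could see the drawn structures, the list of bonds that change, the method and the medium. It could see no energy, no optimised length and no bond order. What the drawing shows is quickly told. For the names, partner A is `C[C:4]#[N+:6][O-:3]`, which bears O3, C4 and N6, and partner B is `[CH2:7]=[C:1](C)F`, which bears C1 and C7. The bond C4-C7 forms and the bond O3-C1 forms, so a ring closes. C4 carries a methyl group. C1 carries a methyl group and a fluorine atom, and C7 is a methylene end. In the product the ring has five members.

From this the forecaster reasoned as follows. It thought of C4 as the electrophilic end of its molecule and of O3 as the nucleophilic end. The forecaster pictured C7 as the nucleophilic carbon of the alkene, so that C4 would reach for it readily. The bond from C4 to the methylene end should therefore be the shorter of the two at the saddle point. The oxygen would have to approach the carbon that carries two substituents, and the forecaster expected that contact to be the longer one. In the forecaster's view the fluorine atom would polarise the double bond, which should add to the difference between the two lengths. For the energy, the forecaster assumed that additions of this kind have moderate barriers. It reasoned that the methyl groups on both molecules would add some cost, and that the fluorine atom would make the alkene somewhat less willing toward C4. The forecaster judged that both new bonds should still be much longer than in the product and that the two molecules would be little deformed, so it guessed an early saddle point.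

Now the calculation, beginning with the geometry. The reacting atoms form a ring of five atoms at the saddle point, and the vibration that carries the system across it has a single imaginary frequency of 447i cm-1. The optimised structure has C4-C7 at 2.21 Å at the transition state, against C4-C7 at 1.51 Å at the product end of the path. On this carbon-carbon distance, the blind forecast of 2.20 Å for C4-C7 at the transition state was 0.01 Å too short, which counts as a hit. The contact from oxygen to the fluorinated carbon comes next: the calculation finds O3-C1 at 2.39 Å, and the closed ring has O3-C1 at 1.41 Å at the product end of the path. The blind forecast of 2.42 Å for O3-C1 at the transition state was 0.03 Å too long, which counts as a hit.

The energy is the second part of the question. A word on conventions is needed here: energies are given in electronic energy with zero-point energy at ωB97M-V/def2-TZVP//B3LYP-D3(BJ)/def2-SVP in the gas phase, unless something else is named, and a barrier is counted from the complex of the two partners. The partners can be taken apart at the saddle-point geometry, and then the 18.5 kcal/mol of electronic energy to distort partner A, the 5.1 kcal/mol of electronic energy to distort partner B and the electronic interaction energy of -12.8 kcal/mol between them add up to the barrier of 10.8 kcal/mol in electronic energy above the separated molecules at B3LYP-D3(BJ)/def2-SVP in the gas phase. Counted in the way that the question asks for, the climb comes out as a barrier of 19.7 kcal/mol in electronic energy with zero-point energy above the complex of the two partners at ωB97M-V/def2-TZVP//B3LYP-D3(BJ)/def2-SVP in the gas phase. As to its height, the blind forecast of 13.0 kcal/mol for the barrier in electronic energy with zero-point energy above the complex of the two partners at ωB97M-V/def2-TZVP//B3LYP-D3(BJ)/def2-SVP in the gas phase was 6.7 kcal/mol too low. Beyond the saddle point the computed path ends with a -49.2 kcal/mol reaction energy in electronic energy with zero-point energy between the minima at the two ends of the path at ωB97M-V/def2-TZVP//B3LYP-D3(BJ)/def2-SVP in the gas phase.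

What remains is the place of the saddle point on the path, which is read from how much bonding has developed. For the terms, by bond order is meant the Wiberg bond order in the IAO basis, by charge the IAO charge, at B3LYP-D3(BJ)/def2-SVP. The two new contacts show a C4-C7 bond order of 0.29 at the transition state and an O3-C1 bond order of 0.18. Within the alkene there is a C7-C1 bond order of 1.60, and within partner A there is a C4-N6 bond order of 2.13. In the same analysis, on average the two forming bonds stand at 24% of their change in bond order. With regard to the position, the blind forecast that the transition state would be early holds: the saddle point is early.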